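In `C1CC1[N+:4](=[CH2:5])[O-:2].N#CC[CH:7]=[CH2:8]>>N#CC[C@H:7]1[CH2:5][N:4](C2CC2)[O:2][CH2:8]1` two bonds have to be made, C5-C7 and O2-C8, and none has to be broken. The step drawn here, read from left to right, is a 1,3-dipolar cycloaddition of a nitrone to an alkene. In the nitrone, N4 bears a positive formal charge and O2 a negative one; N4 is doubly bonded to the methylene carbon C5, singly bonded to O2, and carries a cyclopropyl group as its third substituent. In the alkene, C8 is the terminal methylene carbon, and C7, the inner alkene carbon, bears a hydrogen and a cyanomethyl group. C5 of the nitrone bonds to C7, the substituted alkene carbon, and O2 bonds to the terminal carbon C8. C5-N4 drops to a single bond, and C7-C8 drops to a single bond. The product is an isoxazolidine, a saturated ring of five atoms with O2 next to N4; both formal charges are gone, N4 bears the cyclopropyl group, and C7 is a stereocentre, drawn with one configuration, that bears the cyanomethyl group. At the saddle point the reacting atoms O2, N4, C5, C7 and C8 form a ring of five atoms, and the transition state is exo. Both barriers count from the separated molecules, at B3LYP-D3(BJ)/def2-SVP, with geometries and harmonic frequencies of that level, as ideal gases at 298.15 K and 1 atm each; in this class two molecules meet at the saddle point. From electronic to Gibbs free energy a barrier adds three changes: zero-point energy, thermal enthalpy, and entropy times minus the temperature. +14.2 kcal/mol: that is the correction of this step, whose barrier is 8.7 kcal/mol in electronic energy and 22.9 kcal/mol in free energy. At the saddle point the two partners travel and tumble as one body; the free motion that is lost shows in the entropy term, +13.3 kcal/mol by itself. 318 of this class's steps give a median correction of +14.6 kcal/mol; their middle four fifths span +13.6 kcal/mol to +15.5 kcal/mol; the step told here lies inside that range. The rule to carry over: electronic barrier plus 14.6 kcal/mol gives the barrier in free energy, within 1.0 kcal/mol for at least four in five counted steps. Applied here the rule yields 23.3 kcal/mol, the calculation 22.9 kcal/mol; that leaves 0.4 kcal/mol, which is inside the margin.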